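Which bonds change in the step `C(C)OC[C@H]1O[C@H:1]([C@H](O)[C@@H]1O)n1c2cc(c(Cl)cc2nc1Cl)Cl.c1cc2C(=O)[N:7](C(c2cc1)=O)[O:5]>>[C@H]1(COCC)O[C:1](n2c(Cl)nc3c2cc(Cl)c(c3)Cl)[C@H](O)[C@@H]1O.c1c2c(C(=O)[N:7]([OH:5])C2=O)ccc1`, what does its transition state look like, and how high is its barrier?

C1-H1 has to break and H1-O5 has to form. This is a hydrogen atom transfer to the phthalimide N-oxyl radical. In the reactants H1 is bonded to C1 of the substrate; in the products it is bonded to O5, the oxygen on N7. Besides H1, C1 carries the ring oxygen, a ring nitrogen of the trichlorobenzimidazole and a ring carbon bearing a hydroxyl group. N7 carries two carbonyl carbons, and these belong to one ring with it. As drawn, the unpaired electron stands on O5 in the phthalimide oxyl and on C1 in the carbon radical on the product side.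

How long are the breaking and the forming bond at the saddle point? And what length does N7-O5, drawn as a single bond on both sides, take in each structure?

The transition state has H1-O5 at 1.23 Å and C1-H1 at 1.30 Å at the saddle point. The two outer structures have C1-H1 of length 1.09 Å in the path's first minimum and H1-O5 measuring 0.98 Å at the product end of the path. The oxyl oxygen's bond to nitrogen shows an N7-O5 length of 1.25 Å at the reactant end of the path, N7-O5 measuring 1.33 Å at the saddle point and N7-O5 measuring 1.36 Å at the end of the path.

How high does the energy stand at the saddle point, and where does the step finish? Now the energies: values are gas-phase free energy (low modes treated after Grimme, 1 atm and 298 K), measured from the complex of the two partners. The origin of geometries and energies is a neural network potential named OrbMol v2. The potential imitates ωB97M-V with def2-TZVPD. Every electronic energy holds a correction from a small network trained on similar steps at the potential's target DFT level. The step carries a 16.7 kcal/mol barrier. Beside it stands a 4.1 kcal/mol reaction energy between the path's two minima, where the products lie together as one complex. The start is one located arrangement of the partners, in one conformer, which need not be the lowest. Not drawn is a hydrogen bond at all three points, from a hydroxyl hydrogen that stays on its atom to a carbonyl oxygen (two bonds from N7). The drawing leaves out a hydrogen bond from the former H1 to a hydroxyl oxygen (two bonds from C1), present at the end. The correction enters the electronic energy only, and the thermal terms are the potential's own.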